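Start with what is certain: the atoms as they stand when every bond of the reactant is still in place. The reactant `C[C:9]1=[C:7](C)[C:8](=O)[CH:5]=[N:2]1` is a five-membered ring. Going round it, N2 is joined to C9, C9 to C7, C7 to C8, C8 to C5, and C5 back to N2. C9 and C7 each carry a methyl group, C8 carries the carbonyl oxygen, and C5 carries one hydrogen. The product `C[C:9](=[N+:2]=[CH-:5])[C:7](C)=[C:8]=O` is an open chain with the same atoms in the same sequence from C5 through N2, C9 and C7 to C8.

Comparing the two drawings, one ring bond is gone: C8-C5 breaks. In the drawings C8-C7 rises to a double bond, C9-C7 drops to a single bond, and C9-N2 rises to a double bond. In the product N2 bears a formal positive charge and C5 a formal negative one, while C8 ends as the central carbon of a cumulated unit with its oxygen.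

What has to be known, then? How long is C8-C5 where the change sets in, and what does the molecule cost there? Where on the way does the saddle point lie? How high is it? And what is left of C8-C5 at the product end of the change?

Two conventions are needed for any of this to mean something. For the energies, the level is B3LYP-D3(BJ)/def2-SVP in the gas phase and the energies are given in electronic energy, unless something else is named; a barrier is counted from the minimum at the reactant end of the path. For the bonds, bond orders are Wiberg bond orders in the IAO basis.

Now to the ring bond between the carbonyl carbon and the carbon next to nitrogen, at the opening of the stretch: at 1% of the stretch of the path in which the bonds change the electronic energy at B3LYP-D3(BJ)/def2-SVP in the gas phase is 5.6 kcal/mol above the minimum at the reactant end of the path, with C8-C5 at 1.62 Å (bond order 0.88).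

The next thing to ask is whether the opening has any halt on its way; in the calculation, the path runs in one stage. How far along must one go until the breaking bond reaches its midpoint? The computed bond orders say that C8-C5 is half changed at 57% of the stretch of the path in which the bonds change.

Where is the top? On this path the transition state lies at 80% of that stretch, and judged by how far the bond changes have come, the transition state is late.

How high is that top? The calculation finds a barrier in electronic energy above the minimum at the reactant end of the path at B3LYP-D3(BJ)/def2-SVP in the gas phase that comes to 53.9 kcal/mol. A sceptic asks for a second opinion on the same geometry, and single-point energies yield a barrier in electronic energy above the minimum at the reactant end of the path at ωB97M-V/def2-TZVP//B3LYP-D3(BJ)/def2-SVP in the gas phase that comes to 59.5 kcal/mol.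

What remains is the far side of the saddle point, and the thing to look at there is the distance between C8 and C5 and whatever bond order survives between them: at 100% of the stretch of the path in which the bonds change the electronic energy at B3LYP-D3(BJ)/def2-SVP in the gas phase is 51.3 kcal/mol above the minimum at the reactant end of the path, with C8-C5 at 2.77 Å (bond order 0.09).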